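The bonds that have to be made and broken carry their atom labels in `C[CH2:7][OH:1].C[C@H](c1ccncc1)[CH:5]=[O:8]>>C[CH:7]=[O:1].C[C@H](c1ccncc1)[CH2:5][OH:8]`. The step drawn here, read from left to right, is an uncatalysed transfer of two hydrogens from an alcohol to a carbonyl group. The alcohol is ethanol, `C[CH2:7][OH:1]`, and the carbonyl partner is an aldehyde, `C[C@H](c1ccncc1)[CH:5]=[O:8]`. In ethanol, C7 bears a methyl group, the hydroxyl oxygen O1, H7 and one further hydrogen, and O1 bears H1. In the aldehyde, C5 carries a hydrogen, is double-bonded to O8, and is joined to a carbon that bears a methyl group, a hydrogen and a pyridine ring, attached through the ring position opposite the nitrogen. H7 passes from C7 to C5: H7-C7 breaks and H7-C5 forms. H1 passes from O1 to O8: O1-H1 breaks and H1-O8 forms. C7-O1 rises to a double bond in the product acetaldehyde, `C[CH:7]=[O:1]`. C5-O8 drops to a single bond in the other product, the alcohol `C[C@@H]([CH2:5][OH:8])c1ccncc1`, where C5 bears the former H7 and O8 bears the former H1. One level serves throughout, B3LYP-D3(BJ)/def2-SVP, and the energies are electronic; each barrier stands above the separated molecules; a solvent model enters by single points alone, on the geometries optimised in the gas phase. This step's barrier is 18.9 kcal/mol in the gas phase and 20.0 kcal/mol in a conductor-like polarizable continuum model of toluene: the change of medium shifts the barrier by +1.1 kcal/mol. Looking at all 249 counted steps of this class, a median shift of +1.4 kcal/mol is found, and a span of +1.0 kcal/mol to +1.7 kcal/mol for eight of ten; this step, itself counted, lies within that span. When a further step of the class is taken up, the estimate of the barrier in the conductor-like model of toluene is the value in the gas phase plus 1.4 kcal/mol, the margin being 0.4 kcal/mol, the farthest that the span runs from its median; such a margin leaves the continuum model's own error aside. This step's barrier by the rule is 18.9 kcal/mol plus 1.4 kcal/mol, which is 20.3 kcal/mol, beside 20.0 kcal/mol computed in the conductor-like model of toluene; the gap, 0.3 kcal/mol, lies inside the margin; with nothing added the gap would be 1.1 kcal/mol. On the same geometries the more reliable ωB97M-V/def2-TZVP gives this step a gas-phase barrier of 26.8 kcal/mol.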